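The forecaster thought first of a ring that would be reluctant to react. It reasoned that the oxygen-containing ring would have to give up a stabilization of its own on the way to the bridged product, so the barrier should run above that of an open-chain counterpart. The forecaster argued further that the methoxy group and the cyano group on the alkene would partly cancel each other in their effect on the alkene's empty orbital, so the climb should come out somewhat above that expected for an alkene with the cyano group alone.

Which of the two new bonds would be the shorter one at the saddle point? The forecaster reasoned that both substituents would push electron density toward the carbon that bears the cyano group, and that the carbon with the methoxy group would therefore be the one poorer in electrons. It expected the ring terminus to reach that carbon sooner, so the bond to it should be the shorter of the two and the other should stay long. The forecaster judged that the difference should be moderate, on the mistaken premise that the opposing substituents would keep the alkene from being strongly polarized; in fact a donor and an acceptor at opposite ends reinforce each other in polarizing it.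

Where on the way from reactants to product would the saddle point sit? The forecaster reasoned that the product should lie only a little below the reactants, since the ring's stabilization would be gone, and that this would go with a high climb. It guessed a central transition state.

Now to the molecules themselves. In the labelled reaction `o1[cH:9][cH:8][cH:5][cH:2]1.CO/[CH:7]=[CH:6]/C#N>>CO[C@@H:7]1[C@@H:9]2O[C@@H:2]([CH:5]=[CH:8]2)[C@H:6]1C#N`, partner A is `[cH:5]1[cH:8][cH:9]o[cH:2]1`, which bears C2, C5, C8 and C9, and partner B is `CO/[CH:7]=[CH:6]/C#N`, which bears C6 and C7. As drawn, C9 and C2 are the two carbons next to the ring oxygen, C7 carries the methoxy group and C6 the cyano group. C9-C7 forms and C2-C6 forms, and the six labelled carbons make up the ring of reacting atoms; the approach is endo. In the product C8-C5 is drawn as a double bond, while C7-C6, C9-C8 and C5-C2 have dropped to single bonds.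

How high is the climb? For all that comes next, energies are given in electronic energy at ωB97M-V/def2-TZVP//B3LYP-D3(BJ)/def2-SVP in the gas phase, unless something else is named, and a barrier is counted from the separated molecules. On the geometry's own footing the calculation gives a barrier in electronic energy above the separated molecules at B3LYP-D3(BJ)/def2-SVP in the gas phase that comes to 24.9 kcal/mol. The refined energy on the same geometry yields a barrier in electronic energy above the separated molecules at ωB97M-V/def2-TZVP//B3LYP-D3(BJ)/def2-SVP in the gas phase that comes to 27.7 kcal/mol. Set against this value, the blind forecast of 26.0 kcal/mol for the barrier in electronic energy above the separated molecules at ωB97M-V/def2-TZVP//B3LYP-D3(BJ)/def2-SVP in the gas phase came out 1.7 kcal/mol too low, which counts as a hit.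

What does the climb consist of? Bending the ring costs 25.4 kcal/mol of electronic energy to distort partner A into its transition-state shape at B3LYP-D3(BJ)/def2-SVP in the gas phase. The alkene needs 20.6 kcal/mol of electronic energy to distort partner B into its transition-state shape at B3LYP-D3(BJ)/def2-SVP in the gas phase. Against these two stands an electronic interaction energy of -21.0 kcal/mol between the two distorted partners at the transition state at B3LYP-D3(BJ)/def2-SVP in the gas phase.

How long is the bond to the methoxy-bearing carbon? The optimised saddle point has C9-C7 measuring 1.94 Å at the transition state, and the same pair of atoms ends as C9-C7 measuring 1.57 Å at the product end of the path. For this distance, the blind forecast of 2.15 Å for C9-C7 at the transition state came out 0.21 Å too long.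

And the bond to the cyano-bearing carbon? Here the geometry shows C2-C6 measuring 2.22 Å, on its way to C2-C6 measuring 1.58 Å at the product end of the path. The blind forecast of 2.45 Å for C2-C6 at the transition state came out 0.23 Å too long.

How far has the bonding come at that point? A word on the measure: bond orders are Wiberg bond orders in the IAO basis and charges are IAO charges, at B3LYP-D3(BJ)/def2-SVP. By this measure C9-C7 has covered 58% of the way to its product bond order at the transition state, and C2-C6 has covered 41% of the way to its product bond order. Among the bonds of the ring, the calculation finds a C8-C5 bond order of 1.60 and a C7-C6 bond order of 1.25. As to charge between the molecules, partner A has given up 0.16 e of charge at the transition state. The whole event is compact: the path runs in one stage, with a synchronicity of 0.83 at the transition state.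

What remains is the place of the saddle point. In bond order, on average the two forming bonds stand at 49% of their change in bond order at the transition state. As to its position, the blind forecast that the transition state would be central holds: the saddle point is central.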